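`COC/[CH:9]=[CH:2]/[CH2:6][Se@:8](C)=[O:3]`

A: Take the ring of five reacting atoms, C9, C2, C6, Se8 and O3, in `COC/[CH:9]=[CH:2]/[CH2:6][Se@:8](C)=[O:3]>>COC[C@H:9]([CH:2]=[CH2:6])[O:3][Se:8]C`.
B: What is bonded to what on the left?
A: C9 carries the methoxymethyl group and a double bond to C2. C2 is joined to the methylene carbon C6, C6 to Se8, and Se8 carries a methyl group and a double bond to O3.
B: And on the right?
A: O3 stands between C9 and Se8. C9-O3 forms and C6-Se8 breaks. C2-C6 rises to a double bond, C9-C2 drops to a single bond, and Se8-O3 drops to a single bond.
A: As drawn, from left to right, this step is a [2,3]-sigmatropic rearrangement of an allylic sulfoxide or selenoxide (the Mislow-Evans type).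
B: How high is the saddle point above the reactant, and how far does that figure move with the kind of energy, the level of theory and the medium?
A: We need one setting to start from. The setting, unless another is named: electronic energy, ωB97M-V/def2-TZVP//B3LYP-D3(BJ)/def2-SVP, the gas phase, with a barrier measured from the reactant at its lowest located minimum. For this saddle point the calculation finds a 14.7 kcal/mol barrier in electronic energy above the reactant at its lowest located minimum at ωB97M-V/def2-TZVP//B3LYP-D3(BJ)/def2-SVP in the gas phase.
B: Where does zero-point energy put it?
A: Next comes a 13.8 kcal/mol barrier in electronic energy with zero-point energy above the reactant at its lowest located minimum at ωB97M-V/def2-TZVP//B3LYP-D3(BJ)/def2-SVP in the gas phase.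
B: And enthalpy?
A: The step then has a 13.6 kcal/mol barrier in enthalpy above the reactant at its lowest located minimum at ωB97M-V/def2-TZVP//B3LYP-D3(BJ)/def2-SVP in the gas phase.
B: Say in a line what the free energy of activation is.
A: It is the difference between the saddle point and the reactant at a given temperature and standard state, with thermal motion counted in.
B: What value does it take here?
A: The step has a 14.2 kcal/mol barrier in free energy (harmonic, 1 atm) above the reactant at its lowest located minimum at ωB97M-V/def2-TZVP//B3LYP-D3(BJ)/def2-SVP in the gas phase, and beside it stands a 14.2 kcal/mol barrier in free energy (harmonic, 1 M) above the reactant at its lowest located minimum at ωB97M-V/def2-TZVP//B3LYP-D3(BJ)/def2-SVP in the gas phase.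
B: And with the low modes treated separately?
A: There the step has a 14.0 kcal/mol barrier in free energy (low modes after Grimme, 1 atm) above the reactant at its lowest located minimum at ωB97M-V/def2-TZVP//B3LYP-D3(BJ)/def2-SVP in the gas phase, beside a 14.0 kcal/mol barrier in free energy (low modes after Grimme, 1 M) above the reactant at its lowest located minimum at ωB97M-V/def2-TZVP//B3LYP-D3(BJ)/def2-SVP in the gas phase.
B: What do these moves look like on the geometry's own level?
A: Going from electronic energy to enthalpy at B3LYP-D3(BJ)/def2-SVP in the gas phase lowers the barrier, counted from the reactant at its lowest located minimum, by 1.1 kcal/mol. Going from electronic energy to free energy (harmonic, 1 atm) at B3LYP-D3(BJ)/def2-SVP in the gas phase moves the barrier, counted from the reactant at its lowest located minimum, by 0.5 kcal/mol: the two values count as about the same.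
B: Now keep the geometries and change only the level. What does each give?
A: The barrier in electronic energy above the reactant at its lowest located minimum in the gas phase, always with the saddle point and the minima on both sides as optimised at B3LYP-D3(BJ)/def2-SVP, comes to 7.2 kcal/mol at B3LYP-D3(BJ)/def2-SVP, 8.0 kcal/mol at B3LYP/6-31G(d), 9.7 kcal/mol at PBE0-D3(BJ)/def2-SVP, 15.9 kcal/mol at ωB97X-D/def2-TZVP and 14.7 kcal/mol at ωB97M-V/def2-TZVP.
B: Measured against the geometry's own level?
A: Taking the three in turn, set against B3LYP-D3(BJ)/def2-SVP, B3LYP/6-31G(d)//B3LYP-D3(BJ)/def2-SVP moves the barrier, counted from the reactant at its lowest located minimum, by 0.8 kcal/mol: the two values count as about the same; both barriers are in electronic energy in the gas phase. Next, set against B3LYP-D3(BJ)/def2-SVP, PBE0-D3(BJ)/def2-SVP//B3LYP-D3(BJ)/def2-SVP raises the barrier, counted from the reactant at its lowest located minimum, by 2.5 kcal/mol; both barriers are in electronic energy in the gas phase. Last, set against B3LYP-D3(BJ)/def2-SVP, ωB97X-D/def2-TZVP//B3LYP-D3(BJ)/def2-SVP raises the barrier, counted from the reactant at its lowest located minimum, by 8.7 kcal/mol; both barriers are in electronic energy in the gas phase.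
B: And the medium?
A: The barrier, counted from the reactant at its lowest located minimum, rises by 2.6 kcal/mol on the way from the gas phase into a conductor-like polarizable continuum model of acetonitrile, at B3LYP-D3(BJ)/def2-SVP, in electronic energy, and the barrier, counted from the reactant at its lowest located minimum, rises by 2.6 kcal/mol on the way from the gas phase into the SMD (solvation model based on density) continuum model of acetonitrile, at B3LYP-D3(BJ)/def2-SVP, in electronic energy.
B: The other solvent?
A: The barrier, counted from the reactant at its lowest located minimum, rises by 1.3 kcal/mol on the way from the gas phase into a conductor-like polarizable continuum model of toluene, at B3LYP-D3(BJ)/def2-SVP, in electronic energy, and the barrier, counted from the reactant at its lowest located minimum, rises by 1.2 kcal/mol on the way from the gas phase into the SMD (solvation model based on density) continuum model of toluene, at B3LYP-D3(BJ)/def2-SVP, in electronic energy.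
B: Where does the step lead?
A: The step has a reaction energy that comes to -16.8 kcal/mol in electronic energy between the minima at the two ends of the path at B3LYP-D3(BJ)/def2-SVP in the gas phase. It also has a reaction energy that comes to -14.7 kcal/mol in electronic energy between the minima at the two ends of the path at ωB97M-V/def2-TZVP//B3LYP-D3(BJ)/def2-SVP in the gas phase.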